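On the reactant side stand two molecules: a trimethylsilyl azide, three nitrogens in a chain with the silyl group at one end, and an alkene whose inner carbon bears a methoxy group and a methyl group and whose outer carbon is a methylene end. The whole change as drawn is `C[Si](C)(C)[N:8]=[N+:2]=[N-:1].CO[C:5](C)=[CH2:6]>>CO[C@:5]1(C)[N:8]([Si](C)(C)C)[N:2]=[N:1][CH2:6]1`. N8-C5 forms and N1-C6 forms, which closes a ring of five atoms in the product.

For the start of the computed path, at the reactant end of the path the two partners lie side by side in one complex.

In e, and in the order reactant end of the path, transition state, product end, the labelled atoms bear these IAO charges, at B3LYP-D3(BJ)/def2-SVP: N8 -0.53, -0.49, -0.38; N2 0.35, 0.17, -0.03; N1 -0.24, -0.19, -0.20; C5 0.22, 0.25, 0.29; C6 -0.41, -0.35, -0.19.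

N2 is the middle nitrogen of the azide chain, drawn with a formal positive charge between the silyl-bearing nitrogen and the terminal one. In the calculation, among the labelled atoms N2 has become more negative by 0.18 e on the way to the transition state, more than any other.

Bond by bond, the Wiberg order (IAO basis, at B3LYP-D3(BJ)/def2-SVP) at the reactant end of the path, the transition state, the product end: N8-C5 0.00, 0.30, 0.96; N1-C6 0.00, 0.44, 1.01; N8-N2 1.57, 1.43, 1.16; C5-C6 1.82, 1.42, 0.96; N2-N1 2.28, 2.03, 1.80.

The synchronicity at the transition state is 0.83: it is counted only over the bonds that form or break (N8-C5 and N1-C6), not over those that only change their order, and 1 would mean that all of them have gone through the same share of their change in bond order.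

N2 takes part in neither new bond of the ring; it keeps its two nitrogen neighbours from the azide to the product. Reactant end of the path, transition state, product end: in that order, the sum of the Wiberg orders of the changing bonds that end at one atom: N2 (N8-N2 and N2-N1): 3.85, 3.46, 2.96, the transition state's neither the lowest nor the highest of the three by as much as 0.10.

For the passage of the azide and the methoxy-substituted alkene through the five-membered ring of reacting atoms, the calculation gives a barrier in electronic energy above the separated molecules at ωB97M-V/def2-TZVP//B3LYP-D3(BJ)/def2-SVP in the gas phase that comes to 24.8 kcal/mol.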